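I write the step down: `CC1(C)Oc2ccc(C#N)cc2[C@H](N(CC#N)c2ccccc2)[C@H]1[OH:4].Cn1cc[n+:3]([C:2](C)=O)c1.CC(C)C(=O)[O-:6]>>CC1(C)Oc2ccc(C#N)cc2[C@H](N(CC#N)c2ccccc2)[C@H]1[O:4][C:2](C)=O.CC(C)C(=O)[OH:6].Cn1cc[n:3]c1`

O4-C2 forms and H4-O6 forms. C2-N3 breaks and O4-H4 breaks. I commit to that list. The change drawn is an acyl transfer from an acyl imidazolium ion to an alcohol, with a carboxylate taking the proton.

Now the neighbours of the reacting atoms. H4 sits on O4, and O4 sits on a ring carbon of the substrate. That carbon has two ring neighbours. One carries two methyl groups. The other carries a nitrogen with a phenyl group and a cyanomethyl group. C2 carries a methyl group and a carbonyl oxygen, and it is bonded to N3 in the imidazolium ring. N3 bears the formal positive charge. O6 bears the formal negative charge of the isobutyrate. In the products both charges are gone.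

What is open? How long is each of these bonds at the transition state? Where does H4 sit between O4 and O6? Which of the new bonds has come further? How high is the barrier?

The two breaking bonds give me my baseline: I note C2-N3 of length 1.45 Å at the start of the path and O4-H4 measuring 0.99 Å in the path's first minimum. For the two new bonds I note O4-C2 at 1.37 Å at the product end of the path and H4-O6 measuring 0.98 Å at the path's product end.

Now the saddle point. The computed structure shows an O4-C2 distance of 2.05 Å and H4-O6 at 1.12 Å and C2-N3 at 1.50 Å and O4-H4 at 1.31 Å at the saddle point.

Next I want bond orders, and one convention comes with them: GFN2-xTB gave the Wiberg bond orders. For the forming pair I read a bond order of 0.28 for O4-C2 in the transition structure and a bond order of 0.54 for H4-O6. For the breaking pair I read a bond order of 0.85 for C2-N3 and a bond order of 0.28 for O4-H4.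

I turn to the energy, and I state the setting: electronic energy, OrbMol v2, the gas phase, with a barrier measured from the minimum at the start of the path; at the start of the path the molecules form a single complex. The neural network potential OrbMol v2 yielded geometries and energies. The potential stands in for ωB97M-V with def2-TZVPD. Every electronic energy holds a correction from a small network taught on similar steps at the potential's target DFT level. How high is the saddle point? The computation finds an activation barrier of 9.4 kcal/mol. And where does the step come out? Across the whole step I get an energy change of -15.3 kcal/mol between the path's two minima, with the products still together as one complex. Just one starting conformer and arrangement of the partners was followed. The electronic energies contain no zero-point energy, while a hydrogen moves in this step. The path ends with the imidazole off the carbon, and a shallow adduct in between cannot be ruled out at the reference level.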